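What does the barrier of this step actually mean, when one saddle point can carry several numbers?

Look at the bonds to be made and broken in `CC(=O)N(C)[c:5]1nc[cH:1][n:7][n:4]1.c1csc([C:3]#[CH:6])c1>>CC(=O)N(C)[c:5]1nc[cH:1][c:3](-c2cccs2)[cH:6]1.[N:7]#[N:4]`: C5-C6 and C1-C3 form, C5-N4 and N7-C1 break. The ring of `CC(=O)N(C)[c:5]1nc[cH:1][n:7][n:4]1` has six atoms, three of them nitrogen. N4 and N7 leave as `N#N`, and C3 and C6 of the alkyne `C#Cc1cccs1` end up in the ring of `CC(=O)N(C)c1cc(-c2cccs2)ccn1`. As drawn, from left to right, this step is a Diels-Alder reaction of a triazine or pyridazine with an alkyne in which dinitrogen leaves in the same kinetic step. From the saddle point the path followed at this level leads down to the aromatic ring and dinitrogen and passes the bicyclic adduct's geometry without stopping at a minimum.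

So how high is the climb between these ends, and in which kind of energy, from which zero, at which level and in which medium is that height quoted? Here the level is ωB97M-V/def2-TZVP//B3LYP-D3(BJ)/def2-SVP in the gas phase, energies are told in electronic energy and a barrier is measured from the separated molecules, save where something else is named. The starting figure for the step is a barrier of 24.3 kcal/mol above the separated molecules, in electronic energy at ωB97M-V/def2-TZVP//B3LYP-D3(BJ)/def2-SVP in the gas phase.

Now go through the kinds of energy one at a time. With the zero-point term included, the step has a barrier of 24.9 kcal/mol above the separated molecules, in electronic energy with zero-point energy at ωB97M-V/def2-TZVP//B3LYP-D3(BJ)/def2-SVP in the gas phase. Enthalpy comes next, with a barrier of 24.4 kcal/mol above the separated molecules, in enthalpy at ωB97M-V/def2-TZVP//B3LYP-D3(BJ)/def2-SVP in the gas phase. Free energy then gives the step a barrier of 38.7 kcal/mol above the separated molecules, in free energy (harmonic, 1 atm) at ωB97M-V/def2-TZVP//B3LYP-D3(BJ)/def2-SVP in the gas phase. The treatment of the low modes is the next choice, and there the step has a barrier of 39.4 kcal/mol above the separated molecules, in free energy (low modes after Grimme, 1 atm) at ωB97M-V/def2-TZVP//B3LYP-D3(BJ)/def2-SVP in the gas phase.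

The standard state of a free energy for dissolved molecules is the fixed concentration at which each species is taken to be present. Change that reference and the step has a barrier of 36.8 kcal/mol above the separated molecules, in free energy (harmonic, 1 M) at ωB97M-V/def2-TZVP//B3LYP-D3(BJ)/def2-SVP in the gas phase. The Grimme treatment at that same reference gives a barrier of 37.5 kcal/mol above the separated molecules, in free energy (low modes after Grimme, 1 M) at ωB97M-V/def2-TZVP//B3LYP-D3(BJ)/def2-SVP in the gas phase.

Next, hold the geometries fixed and vary the level. On the geometries optimised at B3LYP-D3(BJ)/def2-SVP, the saddle point's and those of the minima on both sides, the barrier in electronic energy above the separated molecules in the gas phase comes to 21.5 kcal/mol at B3LYP-D3(BJ)/def2-SVP, 23.5 kcal/mol at M06-2X/6-311+G(d,p), 25.6 kcal/mol at M06-2X/def2-TZVP, 20.2 kcal/mol at PBE0-D3(BJ)/def2-TZVP and 24.3 kcal/mol at ωB97M-V/def2-TZVP. Take these one at a time against the geometry's own level. Beginning with the entry after it, set against B3LYP-D3(BJ)/def2-SVP, M06-2X/6-311+G(d,p)//B3LYP-D3(BJ)/def2-SVP raises the barrier, counted from the separated molecules, by 2.0 kcal/mol; both barriers are in electronic energy in the gas phase. Next in line, set against B3LYP-D3(BJ)/def2-SVP, M06-2X/def2-TZVP//B3LYP-D3(BJ)/def2-SVP raises the barrier, counted from the separated molecules, by 4.1 kcal/mol; both barriers are in electronic energy in the gas phase. And for the entry behind that, set against B3LYP-D3(BJ)/def2-SVP, PBE0-D3(BJ)/def2-TZVP//B3LYP-D3(BJ)/def2-SVP lowers the barrier, counted from the separated molecules, by 1.3 kcal/mol; both barriers are in electronic energy in the gas phase.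

The medium comes last, with two solvents, each under two continuum models. For the first solvent, at B3LYP-D3(BJ)/def2-SVP, in electronic energy, a conductor-like polarizable continuum model of acetonitrile in place of the gas phase moves the barrier, counted from the separated molecules, by 0.3 kcal/mol: the two values count as about the same. Under its other model, at B3LYP-D3(BJ)/def2-SVP, in electronic energy, the SMD (solvation model based on density) continuum model of acetonitrile in place of the gas phase raises the barrier, counted from the separated molecules, by 3.0 kcal/mol. Turning to the second solvent, at B3LYP-D3(BJ)/def2-SVP, in electronic energy, a conductor-like polarizable continuum model of toluene in place of the gas phase moves the barrier, counted from the separated molecules, by 0.2 kcal/mol: the two values count as about the same. Under its other model, at B3LYP-D3(BJ)/def2-SVP, in electronic energy, the SMD (solvation model based on density) continuum model of toluene in place of the gas phase raises the barrier, counted from the separated molecules, by 4.0 kcal/mol.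

And where does the step lead? The path ends with a -87.9 kcal/mol reaction energy between the minima at the two ends of the path, in electronic energy at B3LYP-D3(BJ)/def2-SVP in the gas phase. The step shows a -93.6 kcal/mol reaction energy between the minima at the two ends of the path, in electronic energy at ωB97M-V/def2-TZVP//B3LYP-D3(BJ)/def2-SVP in the gas phase.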